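`CC/[CH:5]=[CH:6]/[CH2:7][O:1][C:8](SC)=[S:4]`

The ring in which the bonds change has six atoms, O1, C7, C6, C5, S4 and C8, and each of them carries its label in the reaction as drawn: `CC/[CH:5]=[CH:6]/[CH2:7][O:1][C:8](SC)=[S:4]>>CC[C@H:5]([CH:6]=[CH2:7])[S:4][C:8](SC)=[O:1]`. The step drawn here, read from left to right, is a [3,3] rearrangement of an O-allylic thiono compound to the S-allylic thiolo compound, drawn as one step.

Read the left side. C7 is a methylene carbon that carries O1 and is joined to C6, and C6 is double-bonded to C5, which carries the ethyl group. O1 links C7 to C8, and C8 holds S4 by a double bond and also carries a methylthio group. Read the right side. S4 sits on C5, which keeps its ethyl group and is now a stereocentre. C6 and C7 make a vinyl group at the end of the chain, and C8 holds O1 by a double bond, with S4 and the methylthio group as its single-bonded neighbours.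

So S4-C5 forms and O1-C7 breaks. C7-C6 rises to a double bond, C8-O1 rises to a double bond, S4-C8 drops to a single bond and C6-C5 drops to a single bond. The shape of the ring at the transition state is a boat. What remains open is the path itself.

Two conventions apply to it. Unless something else is named, an energy here is an electronic energy at B3LYP-D3(BJ)/def2-SVP in the gas phase and a barrier is counted from the minimum at the reactant end of the path. Bond orders are Wiberg bond orders in the IAO basis. The atoms to look at are S4, C5, O1 and C7. In the calculation, the point at 24% of the stretch of the path in which the bonds change has an electronic energy at B3LYP-D3(BJ)/def2-SVP in the gas phase of 23.2 kcal/mol above the minimum at the reactant end of the path, with 2.69 Å for S4-C5 (bond order 0.16), 1.82 Å for O1-C7 (0.54).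

Where does the transition state lie? The transition state comes at 34% of the stretch of the path in which the bonds change. Judged by how far the bond changes have come at the transition state, 43% on average (under 40% early, over 60% late), the transition state is central; the per cent of the stretch says where it lies on the way, which is another measure.

How high does the path reach there? The calculation gives a 24.5 kcal/mol barrier above the minimum at the reactant end of the path, in electronic energy at B3LYP-D3(BJ)/def2-SVP in the gas phase. Beside it stands a 29.7 kcal/mol barrier above the minimum at the reactant end of the path, in electronic energy at ωB97M-V/def2-TZVP//B3LYP-D3(BJ)/def2-SVP in the gas phase.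

Do S4-C5 and O1-C7 change together or one after the other? Along the path S4-C5 lags behind O1-C7.

At what point of the stretch is each of these bonds half changed? O1-C7 is half changed at 30% of the stretch of the path in which the bonds change, and S4-C5 is half changed at 50% of that stretch.

The bonds to read next are S4-C5 and O1-C7, at the same four atoms. The point at 98% of the stretch of the path in which the bonds change has an electronic energy at B3LYP-D3(BJ)/def2-SVP in the gas phase of 6.7 kcal/mol above the minimum at the reactant end of the path, with 2.01 Å for S4-C5 (bond order 0.86), 2.57 Å for O1-C7 (0.02). At 98% of that stretch the path is not yet at its end: the energy there lies 15.8 kcal/mol above the minimum at the product end of the path. The calculation assigns the step a -9.1 kcal/mol reaction energy between the minima at the two ends of the path, in electronic energy at B3LYP-D3(BJ)/def2-SVP in the gas phase.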